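The reactant `C=C[N:4]1[CH2:5][NH:2][C:3]1(C)OC` holds a ring of four atoms as drawn, in which nitrogen and carbon alternate. C3 carries a methyl group and a methoxy group and sits between N2 and N4. N4 carries a vinyl group. N2 bears a hydrogen, and C5 is a plain methylene carbon between the two nitrogens.

What has to happen is read from the products, `C=C[N:4]=[CH2:5]` and `[H]/[N:2]=[C:3](\C)OC`. C3-N4 breaks and N2-C5 breaks. C5-N4 rises to a double bond in the vinyl fragment, and C3-N2 rises to a double bond in the fragment that keeps the methoxy group.

Which of the two cuts should go ahead of the other? The forecaster reasoned that stretching C3-N4 would put positive charge on C3, where the lone pairs of the methoxy oxygen and of N2 could support it. It reasoned that the negative charge left on N4 could spread into the vinyl group. Cutting N2-C5 at the outset would, in the forecaster's view, leave positive charge on a bare methylene carbon and negative charge on N2 with nothing to carry it. So the forecaster expected C3-N4 to change ahead of N2-C5.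

From this the forecaster pictured one transition state but a path in two stages, with a charge-separated region expected between the two cuts. The transition state was expected to lie centrally in the overall progress. The forecaster thought that the two substituents would reduce the cost of charge separation, yet it reasoned that one sigma bond would still have to be almost wholly given up, and it set its estimate of the barrier accordingly.

Now to the calculation, and the conventions it uses: the level is B3LYP-D3(BJ)/def2-SVP in the gas phase and the energies are given in electronic energy, unless something else is named; a barrier is counted from the minimum at the reactant end of the path. In addition, bond orders are Wiberg bond orders in the IAO basis.

Where do the four ring atoms stand at the top of the path? Look at both breaking bonds there: 48% into the stretch of the path in which the bonds change, the electronic energy at B3LYP-D3(BJ)/def2-SVP in the gas phase stands at 37.9 kcal/mol above the minimum at the reactant end of the path; C3-N4 is 2.45 Å long (bond order 0.14), N2-C5 is 1.52 Å long (0.88).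

How high is that top? The path's own value is a 37.9 kcal/mol barrier in electronic energy above the minimum at the reactant end of the path at B3LYP-D3(BJ)/def2-SVP in the gas phase. Single points on the same geometries yield a 40.5 kcal/mol barrier in electronic energy above the minimum at the reactant end of the path at ωB97M-V/def2-TZVP//B3LYP-D3(BJ)/def2-SVP in the gas phase. On the height, the blind forecast of 32.0 kcal/mol for the barrier in electronic energy above the minimum at the reactant end of the path at B3LYP-D3(BJ)/def2-SVP in the gas phase was 5.9 kcal/mol too low.

Where along the bond changes does the saddle point fall? The blind forecast that the transition state would be central holds: judged by how far the bond changes have come, the transition state is central.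

Now the sequence. The forecast that C3-N4 would change before N2-C5 along the path holds: along the path N2-C5 lags behind C3-N4.

Is there a break in the course of the path? The forecast that the path would run in two stages does not hold: the path has a single stage.

What remains to look at is the product end, where the two fragments have come apart and the distance between N2 and C5 is the thing to check: 98% into the stretch of the path in which the bonds change, the electronic energy at B3LYP-D3(BJ)/def2-SVP in the gas phase stands at 9.8 kcal/mol above the minimum at the reactant end of the path; C3-N4 is 2.92 Å long (bond order 0.01), N2-C5 is 2.32 Å long (0.10).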